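Start with what sits around the reacting atoms in `Fc1cccc([C:9]([CH2:5][O:4][CH:2]=[CH2:6])=[CH2:1])c1`. C9 is the middle carbon of the allyl part and carries the fluorophenyl ring, with the fluorine in the meta position. On one side of C9 stands the methylene end C1, on the other the methylene C5, which is bonded to the oxygen O4. O4 leads on to the vinyl group, C2 and then the bare methylene end C6. Neither C1 nor C6 bears anything but hydrogen.

To reach `Fc1cccc([C:9](=[CH2:5])[CH2:1][CH2:6][CH:2]=[O:4])c1`, C6-C1 forms and O4-C5 breaks. C2-O4 rises to a double bond, giving the aldehyde, and C5-C9 rises to a double bond as well. C6-C2 drops to a single bond, and C9-C1 drops to a single bond. The six reacting atoms form a ring at the transition state, and the calculation finds it as a chair.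

How high would one put the climb from the structures alone? The forecaster reasoned that neither reacting end carries a group that would lower the barrier strongly. It therefore expected a value close to that of an unsubstituted allyl vinyl ether. The forecaster thought that the aryl ring on C9 might steady some positive character on the allyl part (probably a mistake, as such charge sits mainly on the end carbons rather than the middle one) and bring the barrier down somewhat, while it expected the meta fluorine to work against that. For the reaction energy, the forecaster argued that trading a carbon-oxygen single bond and a carbon-carbon double bond for a carbon-carbon single bond and an aldehyde carbonyl should release energy. It also expected the lost vinyl ether conjugation to be made up by conjugation of the new alkene with the aryl ring, mistaking this for a gain when the reactant's C9-C1 double bond is already conjugated with that ring.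

Before any value, the convention: barriers are counted from the reactant at its lowest located minimum; unless something else is named they are given in electronic energy, in the gas phase, at ωB97M-V/def2-TZVP//B3LYP-D3(BJ)/def2-SVP. On that footing the chair saddle point has a barrier in electronic energy above the reactant at its lowest located minimum at ωB97M-V/def2-TZVP//B3LYP-D3(BJ)/def2-SVP in the gas phase that comes to 30.6 kcal/mol. The blind forecast of 27.0 kcal/mol for the barrier in electronic energy above the reactant at its lowest located minimum at ωB97M-V/def2-TZVP//B3LYP-D3(BJ)/def2-SVP in the gas phase was 3.6 kcal/mol too low. The product side comes with a -18.6 kcal/mol reaction energy in electronic energy between the separate, relaxed molecules of the two sides at ωB97M-V/def2-TZVP//B3LYP-D3(BJ)/def2-SVP in the gas phase. As to this second quantity, the blind forecast of -21.0 kcal/mol for the reaction energy in electronic energy between the separate, relaxed molecules of the two sides at ωB97M-V/def2-TZVP//B3LYP-D3(BJ)/def2-SVP in the gas phase was 2.4 kcal/mol too low.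

The same saddle point can be quoted from another starting point. Following the path back from the saddle point ends in a minimum of its own, and from there the calculation has a barrier in electronic energy above the minimum at the reactant end of the path at ωB97M-V/def2-TZVP//B3LYP-D3(BJ)/def2-SVP in the gas phase that comes to 29.2 kcal/mol.

Next, the method. With the saddle point and the minima on both sides kept as optimised at B3LYP-D3(BJ)/def2-SVP, the barrier in electronic energy above the reactant at its lowest located minimum in the gas phase comes to 26.1 kcal/mol at B3LYP-D3(BJ)/def2-SVP, 24.2 kcal/mol at B3LYP-D3(BJ)/6-31G(d), 30.1 kcal/mol at ωB97X-D/6-311+G(d,p), 32.1 kcal/mol at ωB97X-D/def2-SVP and 30.6 kcal/mol at ωB97M-V/def2-TZVP. Set against the geometry's own method, going from B3LYP-D3(BJ)/def2-SVP to B3LYP-D3(BJ)/6-31G(d)//B3LYP-D3(BJ)/def2-SVP, in electronic energy in the gas phase, lowers the barrier, counted from the reactant at its lowest located minimum, by 1.9 kcal/mol. With another functional, going from B3LYP-D3(BJ)/def2-SVP to ωB97X-D/6-311+G(d,p)//B3LYP-D3(BJ)/def2-SVP, in electronic energy in the gas phase, raises the barrier, counted from the reactant at its lowest located minimum, by 4.0 kcal/mol. In the small basis, going from B3LYP-D3(BJ)/def2-SVP to ωB97X-D/def2-SVP//B3LYP-D3(BJ)/def2-SVP, in electronic energy in the gas phase, raises the barrier, counted from the reactant at its lowest located minimum, by 6.0 kcal/mol.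

What remains is the surroundings. For toluene, going from the gas phase to the SMD (solvation model based on density) continuum model of toluene at B3LYP-D3(BJ)/def2-SVP, in electronic energy, moves the barrier, counted from the reactant at its lowest located minimum, by 0.7 kcal/mol, which counts as about the same. For acetonitrile, going from the gas phase to the SMD (solvation model based on density) continuum model of acetonitrile at B3LYP-D3(BJ)/def2-SVP, in electronic energy, moves the barrier, counted from the reactant at its lowest located minimum, by 0.8 kcal/mol, which counts as about the same.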